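An ethyl group and a hydrogen atom sit on the end carbon of ethylketene, `CCC=[C:8]=[O:1]`, and that end carbon stands next to C8, the central carbon of the ketene, which bears O1. In methylfluoroketene, `C[C:5](F)=[C:6]=O`, a methyl group and a fluorine atom sit directly on the end carbon C5, and C5 stands next to the central carbon C6, which bears the oxygen of this ketene. Each molecule is a chain of two carbons and one oxygen linked by two consecutive double bonds. Two of the reacting atoms, C8 and O1, are the carbon-oxygen end of ethylketene; the other two, C5 and C6, are the carbon-carbon end of methylfluoroketene. The ethyl group stands one atom away from the reacting atoms, whereas the methyl group and the fluorine atom stand on one of them. The reaction is `CCC=[C:8]=[O:1].C[C:5](F)=[C:6]=O>>CC/C=[C:8]1\[O:1][C:6](=O)[C@@:5]1(C)F`. The two molecules join at two places: C5-C8 forms and C6-O1 forms. C5-C6 drops to a single bond, and C8-O1 drops to a single bond. The product is `CC/C=[C:8]1\[O:1][C:6](=O)[C@@:5]1(C)F`. It contains one four-membered ring, a cyclic ester. Going round this ring, the atoms are C8, O1, C6 and C5. C6 carries a carbonyl oxygen outside the ring, the oxygen it already bore in the ketene. O1 is now the ring oxygen between C6 and C8. C8 keeps a double bond to the former end carbon of ethylketene, which lies outside the ring and still carries the ethyl group and the hydrogen atom. C5 keeps the methyl group and the fluorine atom and has C6 and C8 as its ring neighbours, so it bears four different groups and is a stereocentre. For this reaction's class there is a card, counted over 44 reactions that we computed ourselves; as drawn, each is a [2+2] cycloaddition of two ketenes to a 4-alkylidene beta-lactone (the diketene type), and each has a path that joins its two ends; all of them pair ketene or a monosubstituted ketene with a disubstituted ketene, come from parent structures in which the group on the end carbon of one ketene and the second group, beside methyl, on the end carbon of the other are varied, and have 8 to 10 non-hydrogen atoms in all. Energies are electronic energies at ωB97M-V/def2-TZVP//B3LYP-D3(BJ)/def2-SVP in the gas phase; a barrier counts from the separated molecules. The card's median barrier is 15.7 kcal/mol, and eight of ten of its barriers lie between 9.5 kcal/mol and 20.2 kcal/mol. The card's test on itself: each member is left out in turn and given the median of the others; the mean absolute error is 3.5 kcal/mol, and 43% of the estimates lie within two kcal/mol. For this reaction the estimate, the median of the other members, is 15.9 kcal/mol. The calculation gives a barrier of 14.0 kcal/mol. Among the card's barriers this one lies inside the span that holds eight of ten. At 1.9 kcal/mol too high, the estimate's miss is smaller than the card's mean error of 3.5 kcal/mol. At the saddle point, for C5-C8 the card's middle eight tenths run from 1.63 Å to 2.05 Å, the card's estimate is 1.92 Å, the calculated length 1.80 Å; for C6-O1 the card's middle eight tenths run from 2.18 Å to 2.51 Å, the card's estimate is 2.42 Å, the calculated length 2.73 Å. Judged by how far the bond changes have come, the transition state is early.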